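`O=[C:5]([N:6]=[N+:8]=[N-:3])[C:4]1(c2ccccc2)CC1`

Three bonds have to be made or broken: C4-N6 forms, while C4-C5 and N6-N8 break. Two further bonds change order in the same step: C5-N6 rises to a double bond, and N8-N3, drawn as a double bond in the reactant, becomes the triple bond of dinitrogen. The whole reaction, with labels on the reacting atoms, is `O=[C:5]([N:6]=[N+:8]=[N-:3])[C:4]1(c2ccccc2)CC1>>[N:3]#[N:8].O=[C:5]=[N:6][C:4]1(c2ccccc2)CC1`. The starting material is `[N-]=[N+]=NC(=O)C1(c2ccccc2)CC1`, labelled `O=[C:5]([N:6]=[N+:8]=[N-:3])[C:4]1(c2ccccc2)CC1`. It is a neutral molecule built around the carbonyl carbon C5, which bears the carbonyl oxygen and two further substituents: an azide group, attached through N6, and the quaternary carbon C4. The azide chain runs from N6 through N8 to the terminal atom N3, with a formal positive charge on N8 and a formal negative charge on N3. C4 carries no hydrogen. Its four neighbours are C5, one carbon of a phenyl group and two methylene carbons, and these two methylene carbons are bonded to each other. The molecule therefore contains a three-membered ring, a cyclopropane, and a six-membered phenyl ring. The step gives two molecules, `[N:3]#[N:8]` and `O=C=NC1(c2ccccc2)CC1`, and neither carries a formal charge. The first consists of N3 and N8 alone and leaves the rest of the molecule behind. The second, labelled `O=[C:5]=[N:6][C:4]1(c2ccccc2)CC1`, is an isocyanate, in which N6 links C4 to C5. C5 keeps the oxygen and now has two neighbours, N6 and that oxygen. The phenyl group stays on C4, and the cyclopropane ring stays intact, with C4 still one of its ring atoms. The fourth neighbour of C4 in the product is N6.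

58 reactions that we have computed ourselves make up a card of this reaction's class: each, as drawn, a Curtius rearrangement, each with a path that joins its two ends; all of them start from an acyl azide in which a tertiary carbon shifts (Curtius). A barrier counts from the minimum at the reactant end of the path; all energies are electronic, at ωB97M-V/def2-TZVP//B3LYP-D3(BJ)/def2-SVP in the gas phase. On the card the middle eight tenths of the barriers run from 28.1 kcal/mol to 31.1 kcal/mol, around a median of 29.3 kcal/mol. Tried on its own members, each left out in turn, the median of the others misses the calculated barrier by 1.0 kcal/mol on the mean; 95% of these estimates lie within two kcal/mol. Made without this reaction, the estimate is 29.3 kcal/mol. Calculated, the barrier is 29.3 kcal/mol. Against the card's middle eight tenths this barrier lies inside the span. The estimate came out exactly right, to the tenth; the card's mean error is 1.0 kcal/mol. At the saddle point, C4-N6 measures 2.16 Å to 2.27 Å in eight of ten of the card's reactions, 2.23 Å by the card's estimate and 2.17 Å in the calculation; C4-C5 measures 1.57 Å to 1.67 Å in eight of ten of the card's reactions, 1.63 Å by the card's estimate and 1.58 Å in the calculation; N6-N8 measures 1.77 Å to 1.81 Å in eight of ten of the card's reactions, 1.79 Å by the card's estimate and 1.77 Å in the calculation. The saddle point is early, judged by how far the bond changes have come.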